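`[BH3-:3][NH3+:1].C/[N:6]=[CH:2]/c1ccco1`

H1-N6 and H3-C2 have to be made, and H1-N1 and B3-H3 have to be broken, in this reaction: `[BH3-:3][NH3+:1].C/[N:6]=[CH:2]/c1ccco1>>[BH2:3][NH2:1].C[NH:6][CH2:2]c1ccco1`. As drawn, from left to right, this step is a transfer of two hydrogens from an amine borane to an imine.

On the left stands the amine borane `[BH3-:3][NH3+:1]`: B3 and N1 are joined by one bond, each carries three hydrogens, and the drawing puts a formal minus on B3 and a formal plus on N1. H1 is one of the three hydrogens on N1, and H3 is one of the three on B3. The other two on each of these atoms stay where they are.

Its partner is the imine `C/[N:6]=[CH:2]/c1ccco1`, with C2-N6 drawn as a double bond. N6 carries a methyl group and no hydrogen. C2 carries one hydrogen and a furan ring, attached through the ring carbon next to the ring oxygen. That ring has five members, four carbons and one oxygen, and none of its bonds changes in this step. The methyl group and the furan ring are drawn on opposite sides of the double bond.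

Two bonds form and two break. H1 starts on N1 and ends on N6, while H3 starts on B3 and ends on C2. The hydrogen from nitrogen lands on nitrogen, and the hydrogen from boron lands on carbon. C2-N6 drops to a single bond.

What is new on the right: in `C[NH:6][CH2:2]c1ccco1`, N6 now bears the former H1 beside its methyl group, and C2 bears the former H3 as a second hydrogen beside the furan ring. In `[BH2:3][NH2:1]`, B3 and N1 bear two hydrogens each, and the formal charges are gone.

On geometries from B3LYP-D3(BJ)/def2-SVP throughout: electronic energies in the gas phase, with barriers from the separated molecules. 13.6 kcal/mol at B3LYP/def2-SVP, 6.7 kcal/mol at B3LYP-D3(BJ)/def2-SVP: this step's barrier moves by -6.9 kcal/mol between the two. Eight of ten of the 44 steps of its class computed alike show a move between -8.0 kcal/mol and -6.5 kcal/mol, with a median of -7.4 kcal/mol: this step lies inside that span. The barrier at B3LYP/def2-SVP with the class's median added came within 0.9 kcal/mol of the barrier at B3LYP-D3(BJ)/def2-SVP in eight of ten or more of these steps: allow for as much on a next step of the class. This step's own sum, 6.2 kcal/mol, misses its barrier at B3LYP-D3(BJ)/def2-SVP by 0.5 kcal/mol: within the allowance. This step's barrier is better taken from ωB97M-V/def2-TZVP, which on the same geometries gives 13.8 kcal/mol.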